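On the board you have `[O:15]=[CH2:13].[H]/N=C/[C:4](=[C:9]=[NH:5])[CH3:8]>>[H]/N=C/[C:4](/[C:9]([O:15][CH3:13])=[N:5]/[H])=[CH2:8]`, the first reaction, and `C[C:11](N)=[O:2].C[C:6](=O)[O:10]O>>C[C:6](=O)[O:2][C@:11](C)(N)[O:10]O`, the second reaction. Keep both in view, and read each one atom by atom from its labels, left side to right side.

What goes into the first reaction? Formaldehyde, `[O:15]=[CH2:13]`, where C13 is doubly bonded to O15, and the ketenimine `[H]/N=C/[C:4](=[C:9]=[NH:5])[CH3:8]`. Look closely at the ketenimine. Its core is a run of cumulated double bonds from C4 through C9 to N5, and N5 carries a hydrogen. C9 sits in the middle of that run and bears no other group. C4 holds two further groups: an imine group, which carries no label on its own atoms, and a methyl group, whose carbon is C8 and one of whose hydrogens is H8.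

Now trace the named atoms across the arrow. H8 leaves C8 and ends on C13, so C8-H8 breaks and C13-H8 forms. O15 attaches to C9, and C9-O15 forms. That makes two new bonds and one lost. Around them the drawing rewrites the skeleton: C4-C8 rises to a double bond, C9-C4 drops to a single bond and C13-O15 drops to a single bond. Count the hydrogens on C13 and you find three at the end, the two that formaldehyde brought and H8. O15 now bridges C9 and C13, which gives a methoxy group on C9, and the product is an imidate. C8 ends as a methylene end on C4, a group that was absent at the start. N5 keeps its hydrogen, and the imine group on C4 looks the same on both sides. At the transition state six of the seven named atoms form a ring: O15, C9, C4, C8, H8 and C13. N5 stands outside that ring.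

Each barrier is counted from the separated molecules; all stand at ωB97M-V/def2-TZVP on geometries from B3LYP-D3(BJ)/def2-SVP in the gas phase. A frequency calculation at B3LYP-D3(BJ)/def2-SVP gives the zero-point and thermal terms; the temperature is 298.15 K. For the first reaction, in kcal/mol: 34.8 in electronic energy, 35.2 with zero-point energy, 33.8 as an enthalpy, 46.6 as a free energy (harmonic, 1 atm), 45.0 as a free energy (low modes after Grimme, 1 M).

And in the second reaction, which atoms change partners? Four heavy atoms: O2, C11, C6 and O10. Acetamide, `C[C:11](N)=[O:2]`, brings a carbonyl group in which C11 is doubly bonded to O2, and C11 also bears a methyl group and an amino group. Peracetic acid, `C[C:6](=O)[O:10]O`, brings C6, which bears a methyl group and a carbonyl oxygen and is joined to O10, and O10 in turn carries a hydroxyl group through a peroxide link.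

Trace O10 across the arrow: C6-O10 breaks and O10-C11 forms, and O10 keeps its hydroxyl group. Now trace C6: C6-O2 forms, and C6 keeps its methyl group and its carbonyl oxygen. In the drawing C11-O2 drops to a single bond. Two bonds form and one breaks, and at the transition state the reacting atoms form a ring of four atoms. The acetyl group has moved from O10 to O2. At the end C11 carries four different groups, namely the methyl group, the amino group, the hydroperoxy group through O10 and the acetylated oxygen O2, and the drawing marks C11 as a stereocentre.

From electronic energy to free energy, the second reaction's barrier in kcal/mol reads 34.8 (electronic energy), 36.3 (zero-point energy added), 35.1 (enthalpy), 50.7 (free energy, harmonic, 1 atm), 48.3 (free energy, low modes after Grimme, 1 M).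

From 1 atm to 1 M both free-energy barriers fall by 1.9 kcal/mol at 298.15 K (RT ln 24.46): in each reaction two molecules become one saddle point. The low modes' treatment after Grimme moves the first reaction's barrier by about +0.3 and the second's by about -0.6 kcal/mol in the last step, apart from the standard state.

Set the two drawings next to each other and count. In each, two bonds form and one breaks, and in each a carbonyl group ends with a carbon-oxygen single bond in its place. A new carbon-oxygen bond appears in both. Much else is different. The atoms on the move are a hydrogen in one drawing and an acetyl group in the other. One product is an open chain with a methoxy group and a methylene end; the other holds a carbon with four different groups. The rings at the transition states count six atoms and four atoms, in the order of the drawings. C8-H8 and C13-H8 stand among the changing bonds of the ketenimine drawing. Among the changing bonds of the acetamide drawing stand carbon and oxygen atoms alone. Read across the two drawings and one or more of the bonds that form or break in the first reaction end at a hydrogen atom, in the second reaction none does; both start from two molecules and end as one; the two are paired because their electronic barriers lie within 5.0 kcal/mol, their heavy atoms within three, they share no molecule and are not of one class.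

In electronic energy the two barriers lie within 1.0 kcal/mol of each other; in free energy (low modes after Grimme, 1 M) the second reaction's is the higher by 3.3 kcal/mol. Zero-point energy changes the first reaction's barrier less the second's by -1.1, the step to enthalpy by -0.2, the step to free energy by -2.8 and the last step by +0.8 kcal/mol: -3.3 kcal/mol in all, from 0.0 kcal/mol in electronic energy to -3.3 kcal/mol in free energy (low modes after Grimme, 1 M); a plus raises the first reaction's barrier against the second's. Of the four steps the step to free energy moves the gap most; in 42 of every 100 pairs of this kind (a hydrogen at the changing bonds in one reaction alone; both from two molecules to one) chosen as this one is, computed alike, in which one step leads at all, the same step leads; what the step to free energy gives, the last step takes back in part. Going from enthalpy to free energy (harmonic, 1 atm) moves the second reaction's barrier by +15.6 and the first reaction's by +12.8 kcal/mol: the second reaction's step is the higher by 2.8 kcal/mol. The first reaction: translation +10.5, rotation +4.3, vibrations -2.0 kcal/mol: together the step of +12.8 kcal/mol from enthalpy to free energy (harmonic, 1 atm). Of the second reaction's step of +15.6 kcal/mol from enthalpy to free energy (harmonic, 1 atm), translation gives +10.8, rotation +6.1, the vibrations -1.3 kcal/mol. The gap between the two steps comes from the motion of whole molecules (translation and rotation), 2.1 kcal/mol, and, the same way, from the vibrations, 0.7 kcal/mol; in 82 of 100 pairs of this kind in which this step leads the larger of the two differences comes from the motion of whole molecules. In this pair, as in 67 of 100 of its kind, the lower zero-point step is that of the reaction with a hydrogen among the atoms whose bonds form or break; here every pair of the kind is counted, whichever step leads, and only the two zero-point steps are compared.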